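What is made and broken when `CC[C@@H:3](CC(=O)OC)[C:8](=O)[CH:6]=[N+:7]=[N-:5]>>CC[C@@H:3](CC(=O)OC)[CH:6]=[C:8]=O.[N:7]#[N:5]` is read from left to right, and what stands on each side?

Begin with the bonds that have to be made and broken: C3-C6 is the new bond, and C3-C8 and C6-N7 are gone. The step drawn here, read from left to right, is a Wolff rearrangement. The left side is one molecule, a diazo ketone, `CC[C@@H:3](CC(=O)OC)[C:8](=O)[CH:6]=[N+:7]=[N-:5]`. Its carbonyl carbon is C8, which is bonded to C6, the diazo carbon. C6 carries one hydrogen and the two-atom nitrogen chain, drawn with a formal plus charge on N7 and a formal minus charge on the terminal N5. C3 is a stereocentre, with an ethyl group, a hydrogen and a methylene arm that ends in a methyl ester. The right side is two molecules, the ketene `CC[C@H:3]([CH:6]=[C:8]=O)CC(=O)OC` and dinitrogen `[N:7]#[N:5]`. In the ketene, C6 stands between C3 and C8. C8-C6 rises to a double bond, and C8 now holds two double bonds, one to C6 and one to its oxygen. Both products are drawn free of formal charges. N7-N5, drawn double in the diazo group, is a triple bond in the dinitrogen.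

The class is one in which one molecule becomes two; each reaction energy is the difference between the separate, relaxed molecules of the two sides: what the product side has, less what the reactant side has; a single level serves throughout, B3LYP-D3(BJ)/def2-SVP in the gas phase, for geometries and harmonic frequencies too; 298.15 K, every species an ideal gas at 1 atm. For this step the calculation gives a reaction energy of -20.9 kcal/mol in electronic energy and of -34.1 kcal/mol in free energy: its correction is -13.2 kcal/mol. The entropy term alone comes to -11.2 kcal/mol: two molecules move and turn freely where one did, and what was vibration is now free motion; beside the entropy term stands -2.0 kcal/mol of zero-point energy and thermal enthalpy. Across all classes, over 8,144 computed steps in which one molecule becomes two (none larger than 24 non-hydrogen atoms), -15.1 kcal/mol is the median correction, and from -17.1 kcal/mol to -13.3 kcal/mol lie four in five; a step of an unknown class can go by this: take 15.1 kcal/mol off its electronic reaction energy, give or take 2.0 kcal/mol. The margin is too narrow for some kinds of splitting, though, which take off about 18 kcal/mol. Counting this class alone, 110 steps give a median correction of -12.7 kcal/mol, four in five between -13.3 kcal/mol and -12.1 kcal/mol; this step lies inside that range. Knowing the class sharpens the estimate: take 12.7 kcal/mol off the electronic reaction energy of a further step to reach the one in free energy, margin 0.6 kcal/mol (how far that range reaches from its median); it is the correction's spread that the margin measures: how accurate the reaction energy is at this level is another matter. Here the rule by the count of molecules yields -36.0 kcal/mol and the calculation -34.1 kcal/mol: a gap of 1.9 kcal/mol, inside that rule's margin of 2.0 kcal/mol. Worked with the class's median, -20.9 kcal/mol less 12.7 kcal/mol comes to -33.6 kcal/mol, 0.5 kcal/mol from the computed -34.1 kcal/mol, inside the class's margin of 0.6 kcal/mol; here the class's rule comes nearer. On the same geometries the more reliable ωB97M-V/def2-TZVP gives this step an electronic reaction energy of -32.9 kcal/mol.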